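`Clc1ccc([N:6]=[N+:2]=[N-:1])cc1.C[C:9]#[CH:4]>>C[c:9]1[n:6](-c2ccc(Cl)cc2)[n:2][n:1][cH:4]1`

`Clc1ccc([N:6]=[N+:2]=[N-:1])cc1.CO[C:9]#[CH:4]>>CO[c:9]1[n:6](-c2ccc(Cl)cc2)[n:2][n:1][cH:4]1`

The pair shown is made of two reactions of a single class: each time, from left to right as drawn, a 1,3-dipolar cycloaddition of an azide to an alkyne.

A methyl group on C9 in the methyl member is a methoxy group on C9 in the methoxy member, bonded there through its oxygen atom. On the left-hand side of each reaction stand two molecules: the para-chlorophenyl azide, a chain of the nitrogen atoms N6, N2 and N1 with the aryl ring on N6, and a terminal alkyne, with C9 triply bonded to C4 and a hydrogen on C4. On the right-hand side stands one molecule, a triazole with a ring of five atoms: N6, N2, N1, C4 and C9. Two bonds are new on that side: N6-C9 and N1-C4. They close the ring. The triple bond between C9 and C4 is gone, and C9-C4 is a ring bond on the right-hand side; the cumulated double bonds of the azide chain are gone as well, and N6-N2 and N2-N1 are ring bonds there. The changed group sits directly on an atom whose bonds change. On the left-hand side it is attached to C9, an end of the triple bond. On the right-hand side it is attached to the ring carbon C9, which carries the new bond N6-C9 and stands next to C4 and to N6, the nitrogen with the aryl ring.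

The four numbers rest on the structures optimised at B3LYP-D3(BJ)/def2-SVP; two reaction energies within 1.0 kcal/mol of each other are too close to call; otherwise the more negative one is named as the lower; both reaction energies are defined alike: the difference between the separate, relaxed molecules of the two sides, with the left-hand side subtracted; what is compared throughout is the electronic reaction energy in the gas phase.

For the reaction energy at B3LYP/def2-SVP the calculation returns -63.1 kcal/mol for the methyl member and -71.1 kcal/mol for the methoxy member; the difference comes to 8.0 kcal/mol, and the lower value belongs to the methoxy member.

Taken at B3LYP-D3(BJ)/def2-SVP, the reaction energy is -69.5 kcal/mol in the methyl member's case and -77.0 kcal/mol in the methoxy member's; the two differ by 7.5 kcal/mol, with the methoxy member the lower.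

The difference, the methoxy member's reaction energy less the methyl member's, is itself a reaction energy: that of a formal exchange, the methoxy member's reaction run forwards and the methyl member's run backwards.

On going from B3LYP/def2-SVP to B3LYP-D3(BJ)/def2-SVP the reaction energy of the methyl member shifts by -6.4 kcal/mol, the one of the methoxy member by -5.9 kcal/mol; the difference reads -8.0 kcal/mol at B3LYP/def2-SVP and -7.5 kcal/mol at B3LYP-D3(BJ)/def2-SVP and so changes by 0.5 kcal/mol.

For this class the count runs over 697 pairs, which draw on 504 reactions: by size, reaction energies shift by 6.4 kcal/mol in the median and differences change by 0.5 kcal/mol; eight in ten differences change by no more than 1.0 kcal/mol; ranking is possible at B3LYP/def2-SVP for 446 pairs: at B3LYP-D3(BJ)/def2-SVP the ranking comes out the same in 388, opposite in 4, too close to call in 54; the pairs counted for the class include this pair.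

If a further pair from the class is to be judged, no correction is applied: the difference at B3LYP/def2-SVP is taken over at B3LYP-D3(BJ)/def2-SVP, and eight times out of ten that misses by 1.0 kcal/mol or less; the ranking is kept in 388 of 446 ranked pairs; one reaction energy alone shifts by 6.4 kcal/mol in the median, at least double the 0.5 kcal/mol of a difference; agreement between the two settings is counted; the accuracy of either level is a separate matter.

For this pair the rule is off by 0.5 kcal/mol, a miss within the 1.0 kcal/mol that covers eight pairs in ten; and the methoxy member keeps the lower reaction energy from B3LYP/def2-SVP to B3LYP-D3(BJ)/def2-SVP.

How often such an estimate holds was counted on some computed cases of the class; for further cases it may hold less often.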